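Start with the drawing: `CN(Cc1ccccc1)[C:5](=O)[CH:6]1[CH2:2][CH2:1][N:3](c2cc(Oc3ccc(F)cc3F)ncn2)[CH2:4][CH2:7]1`

At one end sits a fluorinated benzene ring, joined through an oxygen to a pyrimidine ring. A carbon of that pyrimidine bonds to N3, and N3 belongs to the saturated ring C2-C1-N3-C4-C7-C6. Across that ring, C6 carries the carbonyl carbon C5, whose amide nitrogen holds a methyl and a benzyl group. That saturated ring is the moving part, and you asked what its move costs. The motion is a piperidine ring leaving its chair. Every figure here has a single origin. The energies and coordinates stem from OrbMol v2 (a neural network potential). In the chair, C5 on C6 is axial. From the chair the ring moves to a twist-boat.

The forecaster began at C6, read the amide carbon as pressed against axial hydrogens across the ring, and took this chair to carry strain from the outset. Counting from that chair, some strain would be released on leaving it, and both numbers were placed beneath those of a plain carbon ring. At the far end, N3 was judged almost flat, its lone pair drawn into the electron-poor pyrimidine, which eased the eclipsing on the way over the barrier. The barrier itself was pictured as mostly torsional, built along C1-C2, C2-C6 and C6-C7, with the amide adding a little eclipsing that the lost axial strain offset. In the twist-boat, C5 was given a roughly isoclinal, less crowded seat. The difluorophenoxy and benzyl groups were treated as spectators.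

Here is what the calculation gave. Gas-phase electronic energy is meant, counted from the first minimum. The path out of the chair crosses a 5.8 kcal/mol barrier. One starting conformer lies behind the barrier. For the barrier the forecast came to 9.5 kcal/mol, 3.7 kcal/mol too high. The twist-boat sits behind a return barrier of 1.9 kcal/mol. Counted from the start, the final form is 3.9 kcal/mol higher. For the end minus the start the guess came to 4.0 kcal/mol, 0.1 kcal/mol too high.

Now follow the geometry along the path. The ring's puckering amplitude is 0.54 Å in the chair, 0.63 Å at the saddle and 0.75 Å in the twist-boat. The potential mimics ωB97M-V in def2-TZVPD. The sum of the three bond angles at N3 moves from about 355° through 360° at the transition state to about 355°. Whether this chair is the lower of the two was not computed. The inverted chair lies beyond this step and was not computed.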